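I take the step as drawn: `c1c(-c2c(F)cccc2)c(sc1)[CH:7]=[O:10].C1[CH:3]=[C:11](CCO1)[N:1]1[C@H]([C:9]([OH:2])=O)CCC1>>c1c(c(-c2c(scc2)[C@@H:7]([C@H:3]2COCC/[C:11]2=[N+:1]2\CCC[C@H]2[C:9](=O)[O-:2])[OH:10])ccc1)F`. C7 is the aldehyde carbon. It carries O10, one hydrogen and a thiophene ring, attached next to the sulfur. The neighbouring thiophene carbon bears a fluorophenyl group. The enamine has a six-membered ring with one oxygen atom in it and a five-membered ring around its nitrogen. C3 and C11 are the two carbons of the double bond in the oxygen ring. N1 sits on C11. The ring carbon next to N1 carries the carboxylic acid: C9, with O2 and H2.

What happens here is an addition of a proline enamine to an aldehyde.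

Now I list the changes. C7-C3 forms. O10-H2 forms. H2-O2 breaks. C11-C3 turns into a single bond. N1-C11 becomes a double bond. O10-C7 turns into a single bond. The product has a plus charge on N1 and a minus charge on O2.

I have three questions. How close are C7 and C3 in the transition structure? Where does H2 sit between O2 and O10? How high does the barrier lie?

I begin with the two sides. The reactant has an H2-O2 distance of 0.98 Å at the reactant end. The product has C7-C3 measuring 1.56 Å in the path's last minimum and O10-H2 measuring 0.98 Å in the path's last minimum.

The transition state shows 1.99 Å for C7-C3 and 1.33 Å for O10-H2 and 1.10 Å for H2-O2 at the transition state. Which oxygen has H2 closer? O10-H2 at the saddle point, 1.33 Å, is longer than H2-O2, 1.10 Å.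

Now I turn to bond orders. The Wiberg bond orders come from GFN2-xTB. The new carbon-carbon bond has a bond order of 0.43 for C7-C3 at the saddle. Around H2 I read a bond order of 0.28 for O10-H2 and a bond order of 0.55 for H2-O2. The enamine part shows a bond order of 1.29 for C11-C3 and a bond order of 1.42 for N1-C11. At the aldehyde and the acid I read a bond order of 1.35 for O10-C7 and a bond order of 1.27 for O2-C9.

Now the energy. Barriers count from the isolated molecules, as gas-phase electronic energy, save where noted. Energies and structures were computed with a neural network potential named OrbMol v2. How high is the step? The computation yields a barrier of 7.5 kcal/mol. Where does the step finish? For the whole step I note a reaction energy of -11.0 kcal/mol between the separate, relaxed molecules of both sides. The barrier comes from one initial conformer. The potential mimics ωB97M-V with def2-TZVPD. To match DFT on similar steps, the energy of the saddle point was lowered by three tenths of a kcal/mol.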